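Bonds to make and break in `C/[N:1]=[CH:2]/[C:6](Oc1ccccc1)=[C:3](C)[CH3:5]>>C[NH:1]/[CH:2]=[C:6](/Oc1ccccc1)[C:3](C)=[CH2:5]`: H5-N1 forms, H5-C5 breaks. The step drawn here, read from left to right, is a [1,5] sigmatropic shift of hydrogen from a methyl group, cis to the imine carbon and facing the lone pair of nitrogen, to the nitrogen of a 1-azadiene, giving a dienamine. Reading the reactant `C/[N:1]=[CH:2]/[C:6](Oc1ccccc1)=[C:3](C)[CH3:5]` along its chain: N1 carries a methyl group and a lone pair and is double-bonded to C2. C2 carries one hydrogen and is singly bonded to C6. C6 carries a phenoxy group through its oxygen and is double-bonded to C3. C3 carries two methyl groups, and one of these is C5, which holds H5 and two further hydrogens. N1, C2, C6, C3 and C5 make an open chain, and H5 passes from one end of it to the other. In the product `[CH2:5]=[C:3](C)/[C:6](=[CH:2]\[NH:1]C)Oc1ccccc1`, N1 bears the new N-H bond beside its methyl group and C2. C5-C3 rises to a double bond, which makes C5 a methylene end. C6-C2 rises to a double bond. C3-C6 and C2-N1 each drop to a single bond. Geometries from B3LYP-D3(BJ)/def2-SVP; on them electronic energies in the gas phase, barriers from the reactant at its lowest located minimum. At B3LYP/def2-SVP this step's barrier is 27.7 kcal/mol, at B3LYP-D3(BJ)/def2-SVP 27.2 kcal/mol: a move by -0.5 kcal/mol. The moves of 193 steps computed alike in its class have the median -0.7 kcal/mol; eight of ten are found in the span from -1.4 kcal/mol to -0.4 kcal/mol: this step lies inside that span. Take the barrier at B3LYP/def2-SVP of a next step computed alike and add the median of its class; the barrier at B3LYP-D3(BJ)/def2-SVP should lie within 0.7 kcal/mol of that: eight of ten or more of the counted steps lay inside. Taken as it is, this step's barrier at B3LYP/def2-SVP misses the one at B3LYP-D3(BJ)/def2-SVP by 0.5 kcal/mol; counting the median in, the sum is 27.0 kcal/mol, the distance 0.2 kcal/mol: within the allowance. This step belongs to the 193 steps counted.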